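In `NC[C:2](C[CH2:4][CH2:5][OH:1])=[O:9]>>[O:1]=[CH2:5].NC[C:2]1([OH:9])C[CH2:4]1` the bonds to be made are C4-C2 and O9-H1, and the bonds to be broken are C5-C4 and O1-H1. The bonds that change in this step: a carbon-carbon bond forms, a hydrogen-oxygen bond forms, a carbon-carbon bond breaks, a hydrogen-oxygen bond breaks, a carbon-oxygen single bond becomes a double bond and a carbon-oxygen double bond becomes a single bond; the members of its class, steps that start from one molecule, drawn from two public data sets and recomputed here, share this pattern. In the steps of one class the same bonds change and the same ones share an atom; the members have at most 10 non-hydrogen atoms. The starting material `NC[C:2](=[O:9])C[CH2:4][CH2:5][OH:1]` is one open chain, a ketone with a primary amine at one end and a primary alcohol at the other; it has no ring and carries no formal charge. The carbonyl carbon C2 carries O9 as its double-bonded oxygen, an aminomethyl group on one side and, on the other, an unlabelled methylene that leads on to C4. C4 is a methylene joined to C5, and C5 is the methylene that bears the hydroxyl group, O1 with its hydrogen H1. At the saddle point C2, C4, C5, O1, H1 and O9 form a ring of six atoms. The bond C5-O1 rises to a double bond, and C2-O9 drops to a single bond. The step gives two molecules. C5 and O1 leave as formaldehyde, `[CH2:5]=[O:1]`. The other product is the cyclopropanol `NC[C:2]1([OH:9])C[CH2:4]1`: C2, C4 and the unlabelled methylene make a three-membered ring, and C2 now bears a hydroxyl group, O9 with the former H1, beside the aminomethyl group. Counted from the minimum at the reactant end of the path: electronic energies, gas phase, geometries from B3LYP-D3(BJ)/def2-SVP throughout. This step's barrier reads 65.6 kcal/mol at B3LYP/def2-SVP and 63.9 kcal/mol at B3LYP-D3(BJ)/def2-SVP, a move by -1.7 kcal/mol. In its class, 178 steps computed alike, the same change comes to -0.9 kcal/mol in the median and to between -1.9 kcal/mol and 0.0 kcal/mol in eight of ten: this step lies inside that span. Here the allowance outweighs the class's median move, -0.9 kcal/mol; what carries over to a next step computed alike is the barrier at B3LYP/def2-SVP plus the class's median, with an allowance of 1.0 kcal/mol, as an estimate of the barrier at B3LYP-D3(BJ)/def2-SVP: the sum lay that near in eight of ten or more of the steps counted. This step itself: 65.6 kcal/mol at B3LYP/def2-SVP against 63.9 kcal/mol at B3LYP-D3(BJ)/def2-SVP, 1.7 kcal/mol apart; with the median added 64.7 kcal/mol, 0.8 kcal/mol apart: within the allowance. This step belongs to the 178 steps counted.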